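`C[C@@:8]1(C2OCCO2)[CH2:1][O:5][C:2]1=O`

A methyl group and a five-membered cyclic acetal, a dioxolane joined through the carbon between its two oxygen atoms, sit on C8 of the lactone in the reaction as drawn: `C[C@@:8]1(C2OCCO2)[CH2:1][O:5][C:2]1=O>>C[C:8](C1OCCO1)=[CH2:1].O=[C:2]=[O:5]`. As drawn, from left to right, this step is a loss of carbon dioxide from a beta-lactone ([2+2] cycloreversion to an alkene). The reactant `C[C@@:8]1(C2OCCO2)[CH2:1][O:5][C:2]1=O` holds a four-membered ring made of C8, C1, O5 and C2. C8 has four carbon neighbours: the methyl carbon, the acetal carbon, C1 and C2. C1 is a methylene group between C8 and the ring oxygen O5. C2 is the carbonyl carbon, bonded to C8 and O5 and bearing the exocyclic oxygen. Two ring bonds break, C8-C2 and C1-O5, and these stand opposite each other in the ring. C8-C1 rises to a double bond, and O5-C2 rises to a double bond. The products are the alkene `[CH2:1]=[C:8](C)C1OCCO1`, with C1 as its methylene end, and carbon dioxide `O=[C:2]=[O:5]`, whose two oxygen atoms are O5 and the former carbonyl oxygen of C2. C8 is a stereocentre in the lactone; in the alkene it has three neighbours. Barriers are heights above the reactant at its lowest located minimum; the structures are the gas-phase ones throughout, and a solvent model is laid on them in single-point calculations; every barrier here is an electronic energy at B3LYP-D3(BJ)/def2-SVP. This step has a barrier of 41.8 kcal/mol in the gas phase and one of 39.8 kcal/mol in a conductor-like polarizable continuum model of acetonitrile; that makes a shift of -2.0 kcal/mol. In the class as counted, 172 steps, a median shift of -4.1 kcal/mol is found, and a span of -6.8 kcal/mol to -0.6 kcal/mol for eight of ten; this step, itself counted, lies within that span. Turning to a further step of this class, the barrier in the gas phase less 4.1 kcal/mol serves as the estimate of the one in the conductor-like model of acetonitrile; the margin on that is 3.5 kcal/mol, the span's greatest distance from the median; such a margin leaves the continuum model's own error aside; the margin of this class is larger than half of its median shift (3.5 kcal/mol against 4.1 kcal/mol): in eight of ten counted steps the barrier shifts the same way, by -6.8 kcal/mol at one end and -0.6 kcal/mol at the other. This step's barrier by the rule is 41.8 kcal/mol less 4.1 kcal/mol, which is 37.7 kcal/mol, beside 39.8 kcal/mol computed in the conductor-like model of acetonitrile; the two lie 2.1 kcal/mol apart, inside the margin; had nothing been taken off, only 2.0 kcal/mol would lie between the two: this step is served better without the rule.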